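`C/[N+:1]([CH2-:10])=[CH:8]/C.C/[CH:9]=[CH:3]\CC#N`

Both reactions share the alkene `C/C=C\CC#N`, and both share the frame of the other partner: a methylene end C10, carrying the formal negative charge, on a nitrogen N1 that bears a methyl group and is doubly bonded to C8. Drawn for the methyl member, the reaction is `C/[N+:1]([CH2-:10])=[CH:8]/C.C/[CH:9]=[CH:3]\CC#N>>C[N:1]1[CH2:10][C@@H:9](C)[C@@H:3](CC#N)[C@@H:8]1C`. C8-C3 forms, C10-C9 forms, C3-C9 and N1-C8 each drop to a single bond, and a ring of five atoms closes. The same two bonds form in the acetyl member.

What differs is one group. On C8 the methyl of `[CH2-:10]/[N+:1](C)=[CH:8]\C` gives way to the acetyl of `[CH2-:10]/[N+:1](C)=[CH:8]\[C:4](C)=[O:6]`, and C8 is itself an atom that gains a bond. A careful reader wants three things settled before believing any story about this group. Does the barrier respond at all, and in which direction? Does the response stay at C8-C3, the bond on the changed atom, or does it reach C10-C9 at the other end? Where does the charge on the reacting carbons go?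

The barrier comes first, and a convention has to stand before it. Unless something else is named, an energy here is an electronic energy at ωB97M-V/def2-TZVP on geometries from B3LYP-D3(BJ)/def2-SVP in the gas phase and a barrier is counted from the separated molecules. Each member's transition state is the endo one; the exo paths are not compared here. In the calculation, from the acetyl member to the methyl member the barrier in electronic energy above the separated molecules at ωB97M-V/def2-TZVP//B3LYP-D3(BJ)/def2-SVP in the gas phase goes down by 3.3 kcal/mol, from 5.4 kcal/mol to 2.1 kcal/mol. Can one level be trusted for the direction of that gap? A second level is on hand, that of the geometries. Computed there, the barrier in electronic energy above the separated molecules at B3LYP-D3(BJ)/def2-SVP in the gas phase for the methyl member, -2.1 kcal/mol, is lower than that for the acetyl member, 0.3 kcal/mol.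

Now the transition states themselves. Bond orders are Wiberg bond orders in the IAO basis and charges are IAO charges, at B3LYP-D3(BJ)/def2-SVP. How far along the path does each one stand? The transition state is early in both members. The bond to ask about next is C8-C3, on the changed atom. Has the group shifted its progress? The two members are about the same in the share of its change in bond order that C8-C3 has made and the charge on C9, all at the transition state. Then C10-C9, at the other end of the forming ring. How far has it come in each member? The share of its change in bond order that C10-C9 has made at the transition state of the methyl member, 27%, is smaller than that at the transition state of the acetyl member, 42%. And how do the two new bonds stand against each other inside one member? Here C10-C9 and C8-C3 are about equally far along at the transition state of the methyl member, while C10-C9 is further along than C8-C3 at the transition state of the acetyl member.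

Where does each step end, given the same kind of ring in both? By the calculation, the reaction energy in electronic energy between the separate, relaxed molecules of the two sides at ωB97M-V/def2-TZVP//B3LYP-D3(BJ)/def2-SVP in the gas phase for the acetyl member, -58.6 kcal/mol, is higher than that for the methyl member, -72.4 kcal/mol.

The charges on the reacting carbons remain to be checked. Start with the atom that carries the group: the charge on C8 at the transition state of the methyl member, -0.12 e, is more positive than that at the transition state of the acetyl member, -0.18 e. Then its partner in the new bond: the charge on C3 at the transition state of the methyl member, -0.19 e, is more negative than that at the transition state of the acetyl member, -0.16 e. The methylene end is still open: the charge on C10 at the transition state of the acetyl member, -0.19 e, is more positive than that at the transition state of the methyl member, -0.30 e.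

Does the charge on C10 go along with the barrier here?

In this pair the lower barrier in electronic energy above the separated molecules at ωB97M-V/def2-TZVP//B3LYP-D3(BJ)/def2-SVP in the gas phase goes with the more negative charge on C10 at the transition state.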